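`Cl[C:6]#[N+:4][O-:7].CC(C)/[CH:3]=[CH:1]/[N+](=O)[O-]`

Notes to self on this step, reading the groups off the drawing. Chlorine sits on C6 of the nitrile oxide `Cl[C:6]#[N+:4][O-:7]`; on the alkene `CC(C)/[CH:3]=[CH:1]/[N+](=O)[O-]`, C3 carries an isopropyl group and C1 a nitro group; the product side is `CC(C)[C@@H:3]1[C:6](Cl)=[N:4][O:7][C@H:1]1[N+](=O)[O-]`. As drawn, from left to right, this step is a 1,3-dipolar cycloaddition of a nitrile oxide to an alkene. The nitrile oxide is a short chain: C6 is triple-bonded to N4 and N4 is singly bonded to O7, with a formal plus charge on N4 and a formal minus charge on O7. The alkene is drawn trans: C3 and C1 each hold one hydrogen and share the double bond. The product is a single molecule with a five-membered ring of C3, C6, N4, O7 and C1, in which nitrogen and oxygen are neighbours. C6-C3 forms and O7-C1 forms: two new bonds, and no pair of atoms comes apart. C3-C1 drops to a single bond. C6-N4 drops to a double bond, the one double bond of the ring. N4 and O7 carry no formal charge on the product side. C3 and C1 are drawn there as stereocentres, each with a defined configuration. The two levels differ in how the energy is computed, not in the structures: the geometries are those of B3LYP-D3(BJ)/def2-SVP; reaction energies are differences between the separate, relaxed molecules of the two sides; the comparison is of electronic energies in the gas phase. This step's reaction energy reads -45.0 kcal/mol at B3LYP/def2-SVP and -53.2 kcal/mol at B3LYP-D3(BJ)/def2-SVP; the shift is -8.2 kcal/mol. For this class (1,539 counted steps), shifts run from -8.8 kcal/mol to -5.9 kcal/mol in eight cases of ten, with a median of -7.3 kcal/mol; this step, one of those counted, lies inside that span. With a further step of this class in hand, the class's rule gives that step's reaction energy at B3LYP-D3(BJ)/def2-SVP as the one at B3LYP/def2-SVP less 7.3 kcal/mol, allowing 1.5 kcal/mol (how far that span reaches from its median); it is the shift's spread that the margin measures: how near either level comes to the true value is another matter. For this step the rule yields -45.0 kcal/mol less 7.3 kcal/mol, that is -52.3 kcal/mol, against -53.2 kcal/mol at B3LYP-D3(BJ)/def2-SVP; the two values lie 0.9 kcal/mol apart, inside the margin. B3LYP-D3(BJ)/def2-SVP puts this step's reaction energy too high: on the same geometries ωB97M-V/def2-TZVP gives -60.7 kcal/mol.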